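A: Take `CC(C)O[C:9](/[CH:4]=[N:1]/C)=[N+:3]=[N-:6]>>CC(C)O[c:9]1[cH:4][n:1](C)[n:6][n:3]1`: the one bond to be made is N1-N6, and no bond has to break outright.

B: Which atoms are those in the drawing?

A: N1 is the imine nitrogen and carries the methyl group. C4 is the imine carbon, with its single hydrogen. C9 is the diazo carbon, bonded to C4 and to the isopropoxy oxygen. N3 is the inner diazo nitrogen, with the positive formal charge, and N6 is the terminal one, with the negative formal charge.

B: So the open chain runs N1, C4, C9, N3, N6 in a row?

A: Yes. Its two ends are N1 and N6, so joining them closes a ring.

B: What does that ring look like in the product?

A: It is a triazole with five ring atoms, C9, C4, N1, N6 and N3, and the three nitrogens stand in a row.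

B: What becomes of the double bonds of the chain?

A: N1-C4 is double in the reactant and drops to a single bond in the ring. C4-C9 is single in the reactant and gains double-bond character. N3-N6, drawn double in the reactant, gives up bond order, and C9-N3, also drawn double there, drops to a single bond.

B: And the formal charges?

A: Both are gone in the product as drawn, where the methyl group stays on N1 and the isopropoxy group stays on C9.

B: How high is the pass from the open chain to that ring?

A: Energies are electronic, at B3LYP-D3(BJ)/def2-SVP; the barrier is counted from the minimum at the reactant end of the path; each number in a solvent rests on single points at the gas-phase geometries and is set against the gas phase; 0.5 kcal/mol or less counts as about the same. The ring closure runs over a barrier of 6.1 kcal/mol in the gas phase.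

B: The step joins N6 to N1 and leaves the methyl group on N1.

A: The conductor-like model lowers the barrier by 0.2 kcal/mol in acetonitrile and leaves it unchanged to the tenth of a kcal/mol in toluene: both count as about the same as in the gas phase.

B: C9 keeps its isopropoxy oxygen from one end of the step to the other.

A: SMD lowers the barrier by 0.7 kcal/mol in acetonitrile and lowers it by 0.6 kcal/mol in toluene.

B: For toluene SMD leaves the barrier 0.6 kcal/mol below the conductor-like model's, the larger of the two gaps between the models.

A: Charges are IAO charges. The labelled atoms are, as drawn, N1, C4, C9, N3 and N6, the chain from the imine nitrogen to the terminal diazo nitrogen; at them N1-N6 forms, C4-C9 gains double-bond character, N1-C4 and C9-N3 drop to single bonds and N3-N6 gives up bond order.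

B: Signs aside, the labelled atoms bear 0.12 e less charge at the transition state than at the reactant end of the path.

A: Take 100 steps computed alike whose labelled atoms bear over 0.10 e less charge, signs aside, at the transition state: acetonitrile in the conductor-like model lowers the barrier in 31 of them, leaves it about the same in 35 and raises it in 34; this step is among the 35 with about the same barrier; in SMD acetonitrile lowers this step's barrier.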